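`CS[C:6](=[S:7])[O:1][c:3]1cccc(Cl)c1`

The bonds to be made and broken are C3-S7, which forms, and C3-O1, which breaks, in the reaction `CS[C:6](=[S:7])[O:1][c:3]1cccc(Cl)c1>>CS[C:6]([S:7][c:3]1cccc(Cl)c1)=[O:1]`. The step drawn here, read from left to right, is a 1,3 shift of an aryl group from oxygen to sulfur in O-aryl thiono compounds. The molecule on the left is a neutral dithiocarbonate. Its central carbon, C6, carries a methylthio group, a double bond to S7 and a single bond to O1. O1 links C6 to C3, a carbon of a benzene ring, and S7 is bound to C6 alone. Both ring carbons next to C3 bear hydrogen, and the chlorine stands meta to C3 on one of the ring carbons beyond them. The molecule on the right is an isomer of the first and also a dithiocarbonate. Its C6 carries the same methylthio group, a double bond to O1 and a single bond to S7. S7 now links C6 to C3, and O1 is bound to C6 alone. O1-C6 rises to a double bond. C6-S7 drops to a single bond. On the right, C6 bears two sulfur atoms, one with a methyl group and one with the chlorinated ring. Reaction energies are differences between the reactant and the product, each at its lowest located minimum; all energies are electronic energies in the gas phase; the two levels differ in how the energy is computed, not in the structures: the geometries are those of B3LYP-D3(BJ)/def2-SVP. For this step the calculation gives a reaction energy of -13.7 kcal/mol at M06-2X/def2-TZVP and of -14.8 kcal/mol at ωB97M-V/def2-TZVP: the reaction energy shifts by -1.1 kcal/mol. Among the 253 steps counted for this class, the same change of level shifts the reaction energy by -1.2 kcal/mol in the median, by -1.5 kcal/mol to -1.1 kcal/mol in eight of ten; this step is not among those counted; it lies at the upper end of that span. With a further step of this class in hand, the class's rule gives that step's reaction energy at ωB97M-V/def2-TZVP as the one at M06-2X/def2-TZVP less 1.2 kcal/mol, with a margin of 0.3 kcal/mol (how far that span reaches from its median); the margin is on the shift between the two levels alone, not on how accurate either level is. On this step: -13.7 kcal/mol less 1.2 kcal/mol gives -14.9 kcal/mol; at ωB97M-V/def2-TZVP the calculation gives -14.8 kcal/mol; the difference, 0.1 kcal/mol, is inside the margin; if the 1.2 kcal/mol is left out, the gap comes to 1.1 kcal/mol.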